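How far along its path does the saddle point of the step `CCO[C:6]1=[CH:5][C@@H:9]2O[C@H:8]1[CH:7]=[CH:2]2>>CCO[c:6]1[cH:5][cH:9]o[cH:8]1.[CH:2]#[CH:7]` lie, and where does that place it among the steps of its class?

C9-C2 and C8-C7 have to break, and no bond forms between atoms that were unbonded in the reactant. The other changes are changes of order: C9-C5 rises to a double bond, C6-C8 rises to a double bond, C7-C2 rises to a triple bond, and C5-C6 drops to a single bond.

As drawn, from left to right, this step is a retro-Diels-Alder loss of an alkyne from a 7-oxanorbornadiene to a furan.

The reactant `CCO[C:6]1=[CH:5][C@@H:9]2O[C@H:8]1[CH:7]=[CH:2]2` is bicyclic, with C8 and C9 as its two bridgeheads. Three bridges join these two carbon atoms: the ring oxygen, the unit of C5 and C6, and the unit of C2 and C7. C6 is bonded to C8, C5 to C9, C7 to C8 and C2 to C9. As drawn, the two carbon-carbon double bonds lie between C5 and C6 and between C2 and C7. Counting around the carbon atoms alone gives a six-membered ring, and each route through the oxygen gives a five-membered ring.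

The one substituent is an ethoxy group, attached to C6 through its oxygen. C5, C8, C9, C2 and C7 each carry one hydrogen. Each breaking bond joins a bridgehead to one end of the bridge of C2 and C7, which bears hydrogens alone. The surroundings of the two bridgeheads differ as drawn. C8, at C8-C7, is bonded to C6, the carbon with the ethoxy group. C9, at C9-C2, is bonded to C5, which bears a hydrogen. The ring oxygen is bonded to both bridgeheads.

One molecule gives two. The ring left behind is `CCO[c:6]1[cH:5][cH:9]o[cH:8]1`, a five-membered ring of C6, C5, C9, the oxygen and C8. In this furan the ethoxy group stands on C6, between C5 and C8. The double bonds are drawn between C5 and C9 and between C6 and C8, with C5-C6 as the single bond joining them. The second product is `[CH:2]#[CH:7]`, the alkyne built from C2 and C7, each with its hydrogen and with no other substituent.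

At B3LYP-D3(BJ)/def2-SVP in the gas phase: electronic energies, counted from the minimum at the reactant end of the path; a bond's progress is the share made of its change in Wiberg bond order between the path's two ends.

38.8 kcal/mol is the barrier, +16.7 kcal/mol the reaction energy.

At the saddle point C9-C2 measures 2.21 Å (bond order 0.37) and C8-C7 measures 2.15 Å (bond order 0.39).

On the mean the two breaking bonds have come 61% of their way at the saddle point; the 90 steps of its class computed alike show a median of 60%, eight of ten between 59% and 62%: this step lies at the upper edge of that span.

Halved at the median of their reaction energies, +11.2 kcal/mol, these steps show a median of 60% at the saddle points of the less uphill half and of 61% in the other half: in this class the two halves do not part clearly; this step is of the more uphill half.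

Over 87 classes computed alike the classes' saddle points lie at a median of 27% in the most downhill third of the classes, by their median reaction energies (-107.9 kcal/mol to -31.5 kcal/mol), of 39% in the middle third and of 51% in the third at the uphill end (-9.5 kcal/mol to +39.7 kcal/mol); this step's class, at +11.2 kcal/mol, stands in the last third; for related steps textbooks know this direction, the more downhill the earlier the saddle point, as the Hammond postulate.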